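`C[C:8](C)=[CH2:1].C[C:5](=[O:3])[O:7][OH:6]>>C[C:8]1(C)[CH2:1][O:6]1.C[C:5]([OH:3])=[O:7]`

`C[C:8]([N+](=O)[O-])=[CH2:1].C[C:5](=[O:3])[O:7][OH:6]>>C[C@:8]1([N+](=O)[O-])[CH2:1][O:6]1.C[C:5]([OH:3])=[O:7]`

Read from left to right, both reactions drawn here are of one class: each is an epoxidation of an alkene by a peracid (the Prilezhaev reaction).

Single change between the two: where the methyl member has two methyl groups on C8, the nitro member has one methyl group and one nitro group, bound to C8 through its nitrogen. Everything else in the drawing is the same. Each alkene is a terminal one, with C1 a methylene end double-bonded to C8; the methyl member's alkene is isobutene. The oxidant in both is peracetic acid: C5 carries the carbonyl oxygen O3 and the peroxide oxygen O7, and O7 is bonded to O6, which holds H6.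

The bond changes are the same for both members. C1-O6 forms and C8-O6 forms, so O6 ends up bridging the two alkene carbons. O6-O7 breaks, O6-H6 breaks, and H6-O3 forms. C1-C8 drops to a single bond, C5-O3 drops to a single bond, and O7-C5 rises to a double bond. Worth noting for later: the changed group sits directly on C8, a reacting atom that gets a new bond, to O6.

One product is an epoxide, a three-membered ring of two carbons and one oxygen. In it, C8 still bears both substituents it had in the alkene. The other product, for both members, is acetic acid, with the former H6 now on O3 and O7 as its carbonyl oxygen.

At 1.0 kcal/mol or less a gap counts as too close to call; both members' barriers are counted from the separated molecules; all barriers here come from one level, B3LYP-D3(BJ)/def2-SVP, in the gas phase; each structure is optimised at B3LYP-D3(BJ)/def2-SVP, and the harmonic frequencies are computed on it at the same level; a free energy here means 298.15 K and an ideal gas at 1 atm for every molecule; two freely moving molecules have become one body at the saddle point, which trades translation and rotation for vibration, and the free energy counts this trade where the electronic energy does not.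

The barriers in electronic energy are 10.9 kcal/mol for the methyl member and 16.8 kcal/mol for the nitro member; the gap is 5.9 kcal/mol, and the lower barrier is the methyl member's.

In free energy the barrier is 20.7 kcal/mol for the methyl member and 27.4 kcal/mol for the nitro member; the gap is 6.7 kcal/mol, and the lower barrier is the methyl member's.

Going from electronic energy to free energy, the barrier of the methyl member moves by +9.8 kcal/mol, that of the nitro member by +10.6 kcal/mol; the nitro member's barrier less the methyl member's makes a gap of +5.9 kcal/mol before the change and of +6.7 kcal/mol after, a move of 0.8 kcal/mol.

With 551 pairs of 404 reactions of this class counted, by size, the median move is 10.9 kcal/mol for a barrier and 0.3 kcal/mol for a gap, and eight gaps of ten move by 0.8 kcal/mol or less; among the 390 pairs with a called gap in electronic energy the order is the same in free energy for 361, the other way round for none and too close to call for 29; the count holds this pair too.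

Turning to a further pair of the class, what the gap is in electronic energy serves as the estimate in free energy, and 0.8 kcal/mol is what eight of ten keep within; a barrier by itself moves by 10.9 kcal/mol in the median, at least twice as far as a gap (0.3 kcal/mol); what is counted is how the change of the kind of energy carries through a pair, not the error of the harmonic treatment.

The gap of this pair moves by 0.8 kcal/mol, which lies within the 0.8 kcal/mol of eight in ten; the pair's order holds: the methyl member has the lower barrier in electronic energy and in free energy.

How often such an estimate holds was counted on some computed cases of the class; for further cases it may hold less often.

Outside that comparison, on the same geometries, the more reliable ωB97M-V/def2-TZVP gives electronic barriers of 21.7 kcal/mol for the methyl member and 30.6 kcal/mol for the nitro member.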